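How high is the barrier in this step, and how long is the new bond at the transition state? The step as drawn: `c1cc(C2=NN3C(=N[C@@H](C3)[CH2:3])C=C2)ccc1OC.[CH:7](C#N)=[CH2:4]>>C([CH:7][CH2:4][CH2:3][C@@H]1CN2C(=N1)C=CC(=N2)c1ccc(OC)cc1)#N`.

The step is an attack of a carbon radical on an alkene with an acceptor group.

Reading the structures: the substrate is a fused bicycle, a five-membered ring sharing a bond with a six-membered ring, and the six-membered ring carries a methoxyphenyl group. C3 is a methylene radical carbon attached to a ring carbon of the five-membered ring. In the acrylonitrile, C4 is the methylene end of the alkene and C7 bears the cyano group. One bond forms, C3-C4, and no drawn bond breaks. C4-C7 falls to a single bond. In the product the radical centre sits on C7, next to the cyano group.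

Open questions for the saddle point: how far apart are C3 and C4 there, and how much has the alkene bond changed? The calculation returns C3-C4 at 2.37 Å at the transition state, with C4-C7 of length 1.35 Å at the saddle point. For reference, the reactant side has C4-C7 measuring 1.33 Å in the path's first minimum. The product has C3-C4 of length 1.54 Å at the path's product end, with C4-C7 at 1.49 Å at the path's product end.

Now the energies, and a note to self on what they mean. The origin of both geometries and energies is a neural network potential named OrbMol v2. For everything below, barriers start from the partners' complex, as gas-phase electronic energy.

So how high is the climb? This step has a barrier that comes to 2.1 kcal/mol. And where does the step finish? The calculation shows a -33.6 kcal/mol reaction energy from the first minimum to the last. The barrier starts from a single arrangement and conformer of the partners, and a lower one may exist. The potential was built to copy ωB97M-V/def2-TZVPD.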